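Student: In which ring of atoms do the bonds change in this reaction, and how far is its barrier corrected between two kinds of energy?

Tutor: The reaction as drawn is `N[C:5](N[N:8](N)[CH:1]=O)=[O:7]>>N[C:5]1([O:7][CH:1]=O)N[N:8]1N`. At the saddle point, the reacting atoms C1, N8, C5 and O7 form a ring of four atoms. The steps of one class all share one pattern of changing bonds between the same elements; in this step a carbon-nitrogen bond forms, a carbon-oxygen bond forms, a carbon-nitrogen bond breaks and a carbon-oxygen double bond becomes a single bond; the members are steps that start from one molecule, taken from two public data sets and computed anew. Of a structure only the changing bonds, and which of them have an atom in common, decide on membership; 9 non-hydrogen atoms is the largest member's size. The reactant is an open chain. C5 is a carbonyl carbon: it carries a double bond to O7, an amino group and a nitrogen with one hydrogen. That nitrogen is bonded to N8. N8 carries an amino group of its own and the formyl carbon C1, which has one hydrogen and a double bond to an unlabelled oxygen. In the step, the N8-C1 bond breaks and the formyl carbon is joined to O7 by a new C1-O7 bond. The N8-C5 bond forms, and C5-O7 drops to a single bond. The product `N[N:8]1N[C:5]1(N)[O:7][CH:1]=O` holds a new three-membered ring of C5, N8 and the nitrogen that linked them in the reactant. C5 now bears the amino group, O7 and the two ring nitrogens, and O7 is the inner oxygen of a formate ester. Both barriers count from the minimum at the reactant end of the path, at B3LYP-D3(BJ)/def2-SVP in the gas phase, with geometries and harmonic frequencies of that level; in this class one molecule passes through the saddle point. Zero-point energy is what a molecule's vibrations keep at absolute zero; a barrier takes in its change from starting point to saddle point. -1.9 kcal/mol: that is the correction of this step, whose barrier is 73.1 kcal/mol in electronic energy and 71.2 kcal/mol with zero-point energy. Among 104 steps of this class the correction runs from -3.2 kcal/mol to -0.8 kcal/mol in four cases of five, with -1.8 kcal/mol as its median; the step told here lies inside that range. For a further step of the class: its electronic barrier less 1.8 kcal/mol, margin 1.4 kcal/mol: enough in at least four of five counted steps. 73.1 kcal/mol less 1.8 kcal/mol leaves 71.3 kcal/mol; computed: 71.2 kcal/mol; the gap, 0.1 kcal/mol, lies inside the margin.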